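`Br[c:1]1[n:7][n:10][cH:3][n:9][n:11]1.CO[C:6]#[CH:4]>>CO[C:6]1=[CH:4][C@@H:3]2[N:10]=[N:7][C@@:1]1(Br)[N:11]=[N:9]2`

`FC(F)(F)c1ccc(-[c:1]2[n:7][n:10][cH:3][n:9][n:11]2)cc1.CO[C:6]#[CH:4]>>CO[C:6]1=[CH:4][C@@H:3]2[N:10]=[N:7][C@@:1]1(c1ccc(C(F)(F)F)cc1)[N:11]=[N:9]2`

Taken from left to right as drawn, each of the two reactions is a Diels-Alder reaction of an azine with an alkyne.

The two reactions differ at one atom, C1: the bromo member has a bromine atom there, and the 4-(trifluoromethyl)phenyl member has a phenyl ring joined to C1 through one ring carbon. That phenyl ring carries a trifluoromethyl group on the ring carbon opposite the point of attachment. On the left-hand side of each reaction stand two molecules. One is a six-membered ring of C1, N7, N10, C3, N9 and N11, with a hydrogen on C3. The other is an alkyne with a methoxy group on C6 and a hydrogen on C4. On the right-hand side stands one bicyclic molecule, in which C1 and C3 are linked by three bridges of two atoms each: C6 and C4, N7 and N10, N11 and N9. It has two bonds that the left-hand side lacks, C1-C6 and C3-C4, and no bond between two atoms is gone. The triple bond C6-C4 is a double bond on the right-hand side. N7-N10 and N11-N9 rise to double bonds, while C1-N7, C1-N11, N10-C3 and N9-C3 drop to single bonds. On both sides the changed group stands directly on C1, an atom whose bonds change, and the trifluoromethyl group of the second member lies further off, at the far end of the phenyl ring.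

Gas phase and electronic energy are common to the four reaction energies; a difference of 1.0 kcal/mol or less is too close to call; above that, the lower reaction energy is the more negative or less positive one; one definition serves both members: right-hand side less left-hand side, taken between the separate, relaxed molecules of the two sides; reactants and products keep the structures optimised at B3LYP-D3(BJ)/def2-SVP, at whichever level their energy is computed.

The reaction energies at B3LYP/def2-SVP are -39.0 kcal/mol (the bromo member) and -35.4 kcal/mol (the 4-(trifluoromethyl)phenyl member): a difference of 3.6 kcal/mol, and the bromo member lies lower.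

At B3LYP-D3(BJ)/def2-SVP the bromo member shows a reaction energy of -46.9 kcal/mol, the 4-(trifluoromethyl)phenyl member one of -44.1 kcal/mol: the bromo member is lower in reaction energy by 2.8 kcal/mol.

The 4-(trifluoromethyl)phenyl member's reaction energy less the bromo member's equals the energy of an exchange on paper, in which the 4-(trifluoromethyl)phenyl member's reaction runs forwards and the bromo member's backwards.

Between B3LYP/def2-SVP and B3LYP-D3(BJ)/def2-SVP the shifts in reaction energy are -7.9 kcal/mol for the bromo member, -8.7 kcal/mol for the 4-(trifluoromethyl)phenyl member; that takes the difference from +3.6 kcal/mol to +2.8 kcal/mol: a change of 0.8 kcal/mol.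

For 100 counted pairs from 84 reactions of the class, the median sizes are 8.2 kcal/mol for the shift of a reaction energy and 0.9 kcal/mol for the change of a difference; in eight pairs out of ten the change stays at 2.0 kcal/mol or less; 85 pairs can be ranked at B3LYP/def2-SVP, and at B3LYP-D3(BJ)/def2-SVP the ranking is unchanged in 81, reversed in none and lost, as too close, in 4; this pair was itself counted for the class.

If a pair is a new one of this class, estimate the difference at B3LYP-D3(BJ)/def2-SVP by the one at B3LYP/def2-SVP; eight times out of ten the two lie within 2.0 kcal/mol; in 81 of the 85 ranked pairs the lower member stays the same; one reaction energy alone shifts by 8.2 kcal/mol in the median, at least double the 0.9 kcal/mol of a difference; the 2.0 kcal/mol reflects how the differences scatter, not how accurate either level is.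

In this pair the difference changes by 0.8 kcal/mol, within the rule's 2.0 kcal/mol; and the bromo member keeps the lower reaction energy from B3LYP/def2-SVP to B3LYP-D3(BJ)/def2-SVP.

How often such an estimate holds was counted on some computed cases of the class; for further cases it may hold less often.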